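Let us draw the two molecules side by side: `COC(=O)[CH:5]=[N+:3]=[N-:2]` and `COC(=O)C[C:1]#[C:6]C`. The diazo ester has C5 carrying one hydrogen and an ester group, and C5 is bonded to N3, which is bonded in turn to the end atom N2. The alkyne has its triple bond between C1 and C6. C6 carries a methyl group. C1 carries a methylene group, and the methylene carries a second ester group. So the diazo ester brings a substituted carbon and a bare nitrogen to the alkyne.

Two ends meet two ends, and that can happen in two ways. Here is one of them: `COC(=O)[CH:5]=[N+:3]=[N-:2].COC(=O)C[C:1]#[C:6]C>>COC(=O)C[C:1]1=[C:6](C)[C@@H:5](C(=O)OC)[N:3]=[N:2]1`. On path 1, C5-C6 forms and N2-C1 forms. Here is the other: `COC(=O)[CH:5]=[N+:3]=[N-:2].COC(=O)C[C:1]#[C:6]C>>COC(=O)C[C:1]1=[C:6](C)[N:2]=[N:3][C@@H:5]1C(=O)OC`. On path 2, C5-C1 forms and N2-C6 forms. In each product the atoms C1, C6, C5, N3 and N2 make a five-membered ring, C1-C6 drops to a double bond, and C5-N3 drops to a single bond. Now look at the neighbours. On path 1 the ester-bearing C5 is bonded to the methyl-bearing C6, and the methylene ester arm stands on C1, next to N2. On path 2 C5 is bonded to C1, so the two ester-bearing arms stand on neighbouring ring atoms, and the methyl-bearing C6 is bonded to N2.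

What would one expect from these drawings alone? The forecaster reasoned that the alkyne would be only weakly polarized. The forecaster thought that with so little bias the outcome would turn mainly on how the two substituted ends meet. The forecaster expected that on path 2 the two ester arms would get in each other's way and that the ester on C5 would have to twist aside. The forecaster argued that a slight pull from the methylene ester on C1 would partly offset this. The forecaster expected that path 1 would have the lower barrier, and it guessed a definite gap between the two paths.

For the numbers, what follows is electronic energy at ωB97M-V/def2-TZVP on geometries from B3LYP-D3(BJ)/def2-SVP in the gas phase, with each barrier counted from the separated molecules, wherever nothing else is named. The blind forecast that path 1 would have the lower barrier does not hold: the barrier in electronic energy above the separated molecules at ωB97M-V/def2-TZVP//B3LYP-D3(BJ)/def2-SVP in the gas phase on path 2, 18.3 kcal/mol, is lower than that on path 1, 21.0 kcal/mol. As for the size of the gap, the blind forecast of 1.2 kcal/mol for the gap by which path 1 would lie below the other, both barriers taken in electronic energy above the separated molecules at ωB97M-V/def2-TZVP//B3LYP-D3(BJ)/def2-SVP in the gas phase, came out 3.9 kcal/mol too large.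

Now the saddle points. Bond orders are Wiberg bond orders in the IAO basis, at B3LYP-D3(BJ)/def2-SVP. Each transition state has a ring of five reacting atoms and is s-trans at the non-reacting carbonyl group on C5. How far have the new bonds come? Taking the forming bonds of path 1, C5-C6 stands at 30% of its change in bond order at the transition state of path 1, and N2-C1 stands at 29% of its change in bond order. On path 2, C5-C1 stands at 29% of its change in bond order at the transition state of path 2, and N2-C6 stands at 27% of its change in bond order.

With both saddle points on the board, we can set their barriers side by side. The barrier in electronic energy above the separated molecules at ωB97M-V/def2-TZVP//B3LYP-D3(BJ)/def2-SVP in the gas phase of path 2 lies 2.7 kcal/mol below that of path 1, and path 2 is favoured over path 1, of the paths computed.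

Where do the two saddle points stand along their paths? The transition state is early in both paths. And how do their forming bonds compare? The two paths are about the same in the mean share of their change in bond order that the two forming bonds have made and the synchronicity, all at the transition state.

Now the far side of each arrow, the two ring products: `COC(=O)CC1=C(C)[C@@H](C(=O)OC)N=N1` and `COC(=O)CC1=C(C)N=N[C@@H]1C(=O)OC`. Between them, the reaction energy in electronic energy between the separate, relaxed molecules of the two sides at ωB97M-V/def2-TZVP//B3LYP-D3(BJ)/def2-SVP in the gas phase on path 2, -51.8 kcal/mol, is lower than that on path 1, -49.8 kcal/mol. For the method behind the geometries, the barrier in electronic energy above the separated molecules at B3LYP-D3(BJ)/def2-SVP in the gas phase on path 1, 15.6 kcal/mol, is higher than that on path 2, 12.9 kcal/mol.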